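The reactant `C[C:7](C)=[N:5]C[CH:3]=[O:8]` carries two double bonds separated by one methylene group. The imine carbon C7 bears two methyl groups and is doubly bonded to N5; N5 is joined through the methylene carbon to the aldehyde carbon C3, which carries one hydrogen and the doubly bonded O8. In the product `C[C:7]1(C)[O:8][CH:3]2C[N:5]21` two new bonds appear. C3-N5 forms, and with the methylene carbon it closes a ring of three atoms. C7-O8 forms, and it closes a ring of four atoms made of C7, O8, C3 and N5. The two rings share the C3-N5 edge. In the drawn structures C3-O8 drops to a single bond and C7-N5 drops to a single bond. The reacting atoms form a ring of four atoms at the transition state.

From the structures alone, the forecaster reasoned that a closure of two double bonds onto each other should run unevenly. The forecaster pictured the lone pair on N5 as the nucleophile and C3 as the electrophile, so that the nitrogen attack would come ahead of the oxygen closure. It reasoned that negative charge would gather on O8 and positive character on C7, and that O8 would then swing onto C7. No separate intermediate was expected in the gas phase, so the forecaster expected a single transition state with two recognizable stages on the path. The forecaster judged that the bicyclic product should lie above the reactant in energy, and it inferred that the transition state should therefore be late. The barrier was expected to exceed the reaction energy and to include the cost of closing the ring of three atoms.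

Two conventions are needed for following the path: barriers are counted from the minimum at the reactant end of the path; unless something else is named they are given in electronic energy, in the gas phase, at B3LYP-D3(BJ)/def2-SVP, and the bond orders are of Wiberg's kind, in the IAO basis. What to look at on the way up is the distance from N5 to C3 and the distance from O8 to C7. On the climb the calculation finds that 26% into the stretch of the path in which the bonds change, the electronic energy at B3LYP-D3(BJ)/def2-SVP in the gas phase stands at 33.4 kcal/mol above the minimum at the reactant end of the path; C3-N5 is 1.97 Å long (bond order 0.17), C7-O8 is 2.49 Å long (0.06). The next thing to locate is the top of the path, where, according to the calculation, the transition state lies at 69% of the stretch of the path in which the bonds change. For the molecule at that place the calculation finds that 69% into the stretch of the path in which the bonds change, the electronic energy at B3LYP-D3(BJ)/def2-SVP in the gas phase stands at 60.8 kcal/mol above the minimum at the reactant end of the path; C3-N5 is 1.59 Å long (bond order 0.71), C7-O8 is 2.05 Å long (0.37). The calculation also finds that at the transition state, C7-O8 is less advanced than C3-N5. For the climb itself the calculation gives a barrier of 60.8 kcal/mol in electronic energy above the minimum at the reactant end of the path at B3LYP-D3(BJ)/def2-SVP in the gas phase. A single-point energy on the same geometries gives a barrier of 58.5 kcal/mol in electronic energy above the minimum at the reactant end of the path at ωB97M-V/def2-TZVP//B3LYP-D3(BJ)/def2-SVP in the gas phase. On the height, the blind forecast of 45.0 kcal/mol for the barrier in electronic energy above the minimum at the reactant end of the path at B3LYP-D3(BJ)/def2-SVP in the gas phase came out 15.8 kcal/mol too low. On the place of the top, the blind forecast that the transition state would be late does not hold: judged by how far the bond changes have come, the transition state is central.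

Beyond the top, the same two distances are worth reading once again close to the product end, where the calculation finds that 97% into the stretch of the path in which the bonds change, the electronic energy at B3LYP-D3(BJ)/def2-SVP in the gas phase stands at 45.5 kcal/mol above the minimum at the reactant end of the path; C3-N5 is 1.48 Å long (bond order 0.92), C7-O8 is 1.67 Å long (0.79). How far along does each new bond reach its midpoint? By the calculation, C3-N5 is half changed at 55% of the stretch of the path in which the bonds change, and C7-O8 is half changed at 72% of that stretch. On the sequence, the blind forecast that C3-N5 would change before C7-O8 along the path has the numbers leaning for it: they put C3-N5 ahead, though not by enough on every measure for a firm call. On the form of the path, the forecast that the path would run in two stages does not hold: the path has a single stage.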